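`C[N:4]=[N+:8]=[N-:9].COC(=O)[C:2](CO)=[CH2:3]`

The bonds of this reaction change in a ring of five reacting atoms at the saddle point, N4, N8, N9, C3 and C2, and the drawn structures label them: `C[N:4]=[N+:8]=[N-:9].COC(=O)[C:2](CO)=[CH2:3]>>COC(=O)[C@@:2]1(CO)[N:4](C)[N:8]=[N:9][CH2:3]1`. As drawn, from left to right, this step is a 1,3-dipolar cycloaddition of an azide to an alkene. The azide `C[N:4]=[N+:8]=[N-:9]` is a chain of three nitrogen atoms with a methyl group on one end. N4 carries that methyl group and is joined by a double bond to N8. N8 stands in the middle of the chain, bears the formal positive charge and has a second double bond, to N9. N9 is the terminal atom, bears the formal negative charge and carries no substituent. The alkene `[CH2:3]=[C:2](CO)C(=O)OC` has a double bond, C2-C3, with two unlike ends. C3 is a methylene end with two hydrogens. C2 bears no hydrogen: it carries a methyl ester group, attached through its carbonyl carbon, and a hydroxymethyl group. Both groups are drawn unchanged on the two sides of the arrow. Two bonds form, each between an end of the azide and an end of the alkene. N4-C2 forms, joining the methyl-bearing nitrogen to the substituted alkene carbon. N9-C3 forms, joining the terminal nitrogen to the methylene end. In the same step, N4-N8 drops to a single bond and C2-C3 drops to a single bond. N8-N9 is drawn as a double bond on both sides of the arrow. The product `COC(=O)[C@:2]1(CO)[CH2:3][N:9]=[N:8][N:4]1C` is an uncharged five-membered ring of three nitrogen atoms and two carbon atoms. In this ring, N4 keeps its methyl group, C3 keeps its two hydrogens, and C2 bears four different substituents and is drawn with a defined configuration. B3LYP-D3(BJ)/def2-SVP for energies, geometries and harmonic frequencies alike, ideal gases at 298.15 K and 1 atm each; in this class two molecules meet at the saddle point, and barriers count from the separated molecules. The Gibbs free energy of activation is the electronic barrier plus the changes in zero-point energy and thermal enthalpy, plus the entropy term, which is minus the temperature times the change in entropy. This reaction's barrier: 8.1 kcal/mol in electronic energy, 22.4 kcal/mol in free energy; the correction is +14.3 kcal/mol. Two molecules become one unit at the saddle point, so free motion turns into vibration: the entropy term alone comes to +13.8 kcal/mol. 470 reactions counted for the class: a median correction of +13.9 kcal/mol, four in five between +12.9 kcal/mol and +15.1 kcal/mol; here it lies inside that range. Adding 13.9 kcal/mol to the electronic barrier of each of these reactions gave the one in free energy to within 1.2 kcal/mol in at least four cases in five: the margin to keep. 8.1 kcal/mol plus 13.9 kcal/mol makes 22.0 kcal/mol; computed: 22.4 kcal/mol; the gap, 0.4 kcal/mol, lies inside the margin. B3LYP-D3(BJ)/def2-SVP puts this step's electronic barrier too low: on the same geometries ωB97M-V/def2-TZVP gives 16.0 kcal/mol.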